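In the alkyne `[CH:5]#[C:1]Cc1ccc(Br)cc1`, C5 is the terminal carbon of the triple bond and bears a single hydrogen. C1 is the internal carbon and bears a methylene group. That methylene links C1 to a benzene ring, which carries a bromine atom para to the point of attachment. The ring is joined to C1 through the methylene alone, and it is drawn alike on both sides of the arrow. The alkyne carbons C1 and C5 carry neither boron nor chlorine at the start, and the one halogen of this molecule is the ring bromine. The partner `C[B:2](Cl)[Cl:6]` is a neutral boron compound: B2 bears a methyl group and two chlorine atoms, and one of these chlorine atoms is labelled Cl6. Neither molecule carries a formal charge. The reaction as drawn is `Brc1ccc(C[C:1]#[CH:5])cc1.C[B:2](Cl)[Cl:6]>>C[B:2](Cl)/[C:1](Cc1ccc(Br)cc1)=[CH:5]\[Cl:6]`. The step drawn here, read from left to right, is a haloboration of an alkyne, boron and the halogen adding to one side over four centres.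

A comparison of the two sides of the arrow gives the bond changes. Two bonds form, C1-B2 and C5-Cl6, and one breaks, B2-Cl6. Boron thus ends on the internal carbon C1, and chlorine ends on the terminal carbon C5. C1-C5 is a triple bond in the alkyne and a double bond in the product `C[B:2](Cl)/[C:1](=[CH:5]\[Cl:6])Cc1ccc(Br)cc1`. No atom is lost: the product holds every atom of both partners. Boron has three substituents on each side of the arrow. In the reactant these are the methyl group and two chlorine atoms; in the product they are the same methyl group, the chlorine that stays, and C1. In the product, C1 bears B2, the methylene group and the double bond to C5, while C5 bears Cl6, the hydrogen and that same double bond. The two atoms once bonded as B2-Cl6 now sit on adjacent carbons. The drawn double bond places B2 and Cl6 on the same side of C1-C5, and the hydrogen on C5 shares its side with the methylene on C1.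

Energies are electronic, at B3LYP-D3(BJ)/def2-SVP in the gas phase, counted from the complex of the two partners; how far a bond has come means the share made of its change in Wiberg bond order between the path's two ends. 22.9 kcal/mol up to the saddle point, -10.6 kcal/mol from end to end of the path. At the saddle point C1-B2 measures 1.73 Å (bond order 0.62), C5-Cl6 measures 2.43 Å (bond order 0.25) and B2-Cl6 measures 1.97 Å (bond order 0.78). There the three forming and breaking bonds have come 41% of their way on the mean; in its class, 35 steps computed alike, the median is 41% and eight of ten lie between 36% and 46%: this step lies inside that span. Up to a reaction energy of -12.2 kcal/mol, their median, these steps make up the more downhill half, with saddle points at a median of 40%; the other half at 43%: in this class the bonds have come less far at the saddle points of the more downhill steps; this step is of the less downhill half. Three classes computed alike, in the order of their median reaction energies, each with that median and with the median of how far the bonds have come at its saddle points: a 1,3-dipolar cycloaddition of a carbonyl oxide to an alkene, 105 steps: -52.4 kcal/mol, 21%; this step's class, 35 steps: -12.2 kcal/mol, 41%; a [2+2] cycloreversion of a beta-lactone to a ketene and a carbonyl compound, 167 steps: +25.3 kcal/mol, 62%. A next step of this step's class has 5 points to allow for around the class's median: eight of ten or more of its steps keep within that; less far the more downhill that next step is.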